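`CC(C)(C)Oc1ccc(-[c:6]2[n:2][s:9][c:1](=O)[o:7]2)o1`

The bonds to account for are C6-O7 and S9-C1, in the reaction `CC(C)(C)Oc1ccc(-[c:6]2[n:2][s:9][c:1](=O)[o:7]2)o1>>CC(C)(C)Oc1ccc([C:6]#[N+:2][S-:9])o1.O=[C:1]=[O:7]`. The step drawn here, read from left to right, is a loss of carbon dioxide from a 1,3,4-oxathiazol-2-one to a nitrile sulfide. The reactant, `CC(C)(C)Oc1ccc(-[c:6]2[n:2][s:9][c:1](=O)[o:7]2)o1`, contains a five-membered heterocycle attached through a single bond to a furan ring. The atoms of the heterocycle run in sequence through C6, N2, S9, C1 and O7, and O7 closes the ring back onto C6. C6 carries the furan ring as its substituent. C1 bears a carbonyl oxygen outside the ring, an atom without a label. S9 has two partners, N2 and C1, and carries no substituent. In the furan ring, the two carbons flanking the ring oxygen are the substituted ones: one is attached to C6, and the other bears a tert-butoxy group. The reactant has no formal charges.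

Two bonds break. C6-O7 is lost, which removes the link between C6 and O7. S9-C1 is lost as well, which removes the link between S9 and C1. These two breaks open the heterocycle and split the molecule in two. No pair of atoms that stands apart in the reactant is bonded on the product side. One product, `CC(C)(C)Oc1ccc([C:6]#[N+:2][S-:9])o1`, has an open chain on the furan ring, running through C6 and N2 to S9. C6-N2 is drawn there as a triple bond. N2 carries a formal positive charge, and S9, now terminal, carries a formal negative charge. The other product, `O=[C:1]=[O:7]`, is carbon dioxide, with C1 as its central atom. C1-O7 rises to a double bond, and the former carbonyl oxygen is the second oxygen on C1.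

One set of geometries, optimised at B3LYP-D3(BJ)/def2-SVP, serves both levels; each reaction energy is taken between the separate, relaxed molecules of the two sides; all energies are electronic energies in the gas phase. This step's reaction energy is 13.7 kcal/mol at B3LYP-D3(BJ)/def2-SVP and 21.8 kcal/mol at ωB97M-V/def2-TZVP, a shift of +8.1 kcal/mol. Among the 261 steps counted for this class, shifts run from +6.1 kcal/mol to +9.0 kcal/mol in eight cases of ten, with a median of +7.5 kcal/mol; this step, one of those counted, lies inside that span. Given a further step of the class, its reaction energy at B3LYP-D3(BJ)/def2-SVP plus 7.5 kcal/mol stands for the one at ωB97M-V/def2-TZVP; the margin is 1.5 kcal/mol, that span's farthest reach from its median; the margin tells how well the one level can stand in for the other in this class, not how accurate either is. Worked on this step, 13.7 kcal/mol plus 7.5 kcal/mol makes 21.2 kcal/mol; the value computed at ωB97M-V/def2-TZVP is 21.8 kcal/mol, 0.6 kcal/mol away, inside the margin.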